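The reaction `C[C:6](=[O:1])[CH:8]=[C:5]=[O:2].C/[CH:10]=[N:3]/C>>C[C:6]1=[CH:8][C:5](=[O:2])[N:3](C)[C@H:10](C)[O:1]1` joins two small molecules, and the labelled structures say where each group stands. In `C[C:6](=[O:1])[CH:8]=[C:5]=[O:2]`, C6 carries a methyl group and the carbonyl oxygen O1, and its third neighbour is C8. C8 bears one hydrogen and is doubly bonded to C5, which has no hydrogen and is doubly bonded to O2, so C5 is the central carbon of a ketene unit. The atoms O1, C6, C8 and C5 therefore make a chain of four with a double bond at each end and a single bond in the middle. In the imine `C/[CH:10]=[N:3]/C`, C10 bears a methyl group and one hydrogen, N3 bears a methyl group, and a double bond joins the two.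

The product `C[C:6]1=[CH:8][C:5](=[O:2])[N:3](C)[C@H:10](C)[O:1]1` contains every atom of both partners, and no hydrogen has changed its carbon: C8 still has one, C10 still has one, and the three methyl groups stay on C6, N3 and C10. What has changed is the connectivity at the ends of the two units. O1 is now bonded to C10, and C5 is now bonded to N3, so the chain of four and the unit of two close into a six-membered ring that runs O1, C6, C8, C5, N3, C10. In this ring, C6 and C8 share the one carbon-carbon double bond, and O1 is an ether-type oxygen between C6 and C10. C5 keeps O2 as a carbonyl group and is bonded to N3: that part of the ring is an amide. C10 carries O1, N3, a methyl group and a hydrogen, four different substituents, and the product is drawn as one enantiomer at this centre.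

No structure was relaxed in a solvent: each number there rests on single points at the gas-phase geometries and is set against the gas phase; energies are electronic, at B3LYP-D3(BJ)/def2-SVP, the barrier counted from the complex of the two partners; 0.5 kcal/mol or less counts as about the same. In the calculation, this ring closure has a barrier of 2.3 kcal/mol in the gas phase. Acetonitrile raises the barrier by 1.3 kcal/mol in the conductor-like model and raises it by 1.0 kcal/mol in SMD. Toluene raises the barrier by 0.7 kcal/mol in the conductor-like model and lowers it by 0.2 kcal/mol in SMD: the second counts as about the same as in the gas phase. Acetonitrile leaves the barrier 0.6 kcal/mol above where toluene leaves it, both in the conductor-like model. By charge is meant the IAO charge. The labelled atoms are the carbonyl oxygen O1 and its carbon C6, the methine carbon C8, the ketene carbon C5 with its oxygen O2, and the imine atoms C10 and N3; O1-C10 and C5-N3 form, C6-C8 rises to a double bond, and O1-C6, C8-C5 and C10-N3 each drop to a single bond. At the transition state the labelled atoms bear about as much charge, signs aside, as at the reactant end of the path. Take 100 steps computed alike whose labelled atoms bear about as much charge, signs aside, at the transition state: acetonitrile in the conductor-like model lowers the barrier in 48 of them, leaves it about the same in 35 and raises it in 17; this step is among the 17 with the higher barrier; in SMD acetonitrile raises this step's barrier.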